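`CC(C)/[CH:9]=[S+:4]/[O-:6].C1CC([CH:2]=[CH2:8])C1`

What changes in this ring-forming reaction when the cyclobutyl group on C2 is replaced by a pentafluorophenyl group?

Start with the ring in which the bonds change. It has five atoms: C9, S4 and O6 come from `CC(C)/[CH:9]=[S+:4]/[O-:6]`, and C2 and C8 come from the other molecule. The transition state is exo in both members. Two bonds form, C9-C8 and O6-C2. C9-S4 drops to a single bond, and C8-C2 drops to a single bond as well. As drawn, S4 carries the formal positive charge and O6 the formal negative one, and C9 bears an isopropyl group and one hydrogen.

Now the change. The second molecule is `[CH2:8]=[CH:2]C1CCC1` in the cyclobutyl member and `[CH2:8]=[CH:2]c1c(F)c(F)c(F)c(F)c1F` in the pentafluorophenyl member. Both groups are rings attached to C2 through a ring carbon: four carbons in the cyclobutyl group, six carbons and five fluorine atoms in the pentafluorophenyl group. C2 gains a bond in this step, so the varied group stands directly on a reacting atom. C8, at the other end of the drawn double bond, is a methylene end in both members.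

That leaves several open questions. Does the barrier move, and which way? How far has each new bond come? How evenly do the bonds change? What charge sits on C2 and C8? Where does the step end?

Take the barrier. For the energies that come next, the level is ωB97M-V/def2-TZVP//B3LYP-D3(BJ)/def2-SVP in the gas phase and the energies are given in electronic energy, unless something else is named; a barrier is counted from the separated molecules. Going from the cyclobutyl member to the pentafluorophenyl member lowers the barrier in electronic energy above the separated molecules at ωB97M-V/def2-TZVP//B3LYP-D3(BJ)/def2-SVP in the gas phase by 1.5 kcal/mol, from 18.2 kcal/mol to 16.7 kcal/mol.

Now look at the two transition states. The bond orders are of Wiberg's kind, in the IAO basis and the charges are IAO charges, at B3LYP-D3(BJ)/def2-SVP. The transition state is early in both members, and the two members are about the same in the mean share of their change in bond order that the two forming bonds have made, the charge on C9 and the charge on O6, all at the transition state.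

The varied group stands on C2. The bond to ask about is O6-C2, set beside C9-C8. At the transition state of the pentafluorophenyl member, O6-C2 is less advanced than C9-C8. And how evenly do the two members change their bonds? The synchronicity at the transition state of the pentafluorophenyl member, 0.72, is smaller than that at the transition state of the cyclobutyl member, 0.83.

Next comes the atom that carries the group: the charge on C2 at the transition state of the pentafluorophenyl member, -0.09 e, is more negative than that at the transition state of the cyclobutyl member, -0.05 e. At C8, the cyclobutyl member has -0.31 e on C8 at the transition state of the cyclobutyl member, and the pentafluorophenyl member has -0.29 e on C8 at the transition state of the pentafluorophenyl member.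

Where does the step end? Each product holds a ring of five atoms, C9, S4, O6, C2 and C8. The reaction energy in electronic energy between the separate, relaxed molecules of the two sides at ωB97M-V/def2-TZVP//B3LYP-D3(BJ)/def2-SVP in the gas phase for the cyclobutyl member, -37.9 kcal/mol, is lower than that for the pentafluorophenyl member, -34.3 kcal/mol.

One further comparison of the two barriers remains: the barrier in electronic energy above the separated molecules at B3LYP-D3(BJ)/def2-SVP in the gas phase for the cyclobutyl member, 7.3 kcal/mol, is higher than that for the pentafluorophenyl member, 4.6 kcal/mol.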